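Two ketenes, as drawn: `CC[CH:5]=[C:1]=O.CC(C)=[C:3]=[O:6]>>CC[C@H:5]1[C:1](=O)[O:6][C:3]1=C(C)C`. In the left ketene, C5 carries an ethyl group and one hydrogen and is double-bonded to C1, the central ketene carbon. In the right ketene, C3 sits between O6 and a carbon bearing two methyl groups. The product is drawn with a four-membered ring. The ethyl group stays on C5, C1 keeps its other oxygen as the lactone carbonyl, and the carbon with the two methyl groups stays outside the ring, double-bonded to C3. The new bonds are C5-C3 and C1-O6. C5-C1 drops to a single bond, and C3-O6 drops to a single bond.

As drawn, from left to right, this step is a [2+2] cycloaddition of two ketenes to a 4-alkylidene beta-lactone (the diketene type).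

The forecaster pictured C5 attacking C3 with O6 swinging onto C1. The forecaster reasoned that the two methyl groups should make C3 slightly less electrophilic, and that the ethyl group should help C5 as the nucleophilic end. Substitution on both ketenes should put the barrier above that of the parent ketene. The forecaster reasoned that trading two cumulated double bonds for a carbon-oxygen single bond, a carbon-carbon single bond and an ester carbonyl should release energy. The forecaster expected the four-membered ring and the tetrasubstituted alkene to give some of that back.

Now for the numbers. Energies are given in electronic energy at ωB97M-V/def2-TZVP//B3LYP-D3(BJ)/def2-SVP in the gas phase, unless something else is named, and a barrier is counted from the separated molecules. The calculation gives a barrier of 19.3 kcal/mol in electronic energy above the separated molecules at ωB97M-V/def2-TZVP//B3LYP-D3(BJ)/def2-SVP in the gas phase. The blind forecast of 25.0 kcal/mol for the barrier in electronic energy above the separated molecules at ωB97M-V/def2-TZVP//B3LYP-D3(BJ)/def2-SVP in the gas phase lies 5.7 kcal/mol over the calculated value.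

Bring in the vibrations and the figure becomes a barrier of 20.6 kcal/mol in electronic energy with zero-point energy above the separated molecules at ωB97M-V/def2-TZVP//B3LYP-D3(BJ)/def2-SVP in the gas phase. One more correction brings a barrier of 19.7 kcal/mol in enthalpy above the separated molecules at ωB97M-V/def2-TZVP//B3LYP-D3(BJ)/def2-SVP in the gas phase. Next stands a barrier of 33.4 kcal/mol in free energy (harmonic, 1 atm) above the separated molecules at ωB97M-V/def2-TZVP//B3LYP-D3(BJ)/def2-SVP in the gas phase.

The treatment of low modes after Grimme gives each vibration an entropy that lies between that of a harmonic oscillator and that of a free rotor, closer to the rotor the softer the vibration, while zero-point energy and enthalpy stay harmonic. With that treatment the figure is a barrier of 33.7 kcal/mol in free energy (low modes after Grimme, 1 atm) above the separated molecules at ωB97M-V/def2-TZVP//B3LYP-D3(BJ)/def2-SVP in the gas phase. Changing the standard state gives a barrier of 31.5 kcal/mol in free energy (harmonic, 1 M) above the separated molecules at ωB97M-V/def2-TZVP//B3LYP-D3(BJ)/def2-SVP in the gas phase and a barrier of 31.8 kcal/mol in free energy (low modes after Grimme, 1 M) above the separated molecules at ωB97M-V/def2-TZVP//B3LYP-D3(BJ)/def2-SVP in the gas phase.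

Now keep the geometries and change the method. With the saddle point and the minima on both sides kept as optimised at B3LYP-D3(BJ)/def2-SVP, the barrier in electronic energy above the separated molecules in the gas phase comes to 16.3 kcal/mol at B3LYP-D3(BJ)/def2-SVP, 19.8 kcal/mol at M06-2X/6-311+G(d,p), 20.6 kcal/mol at M06-2X/def2-TZVP, 18.3 kcal/mol at ωB97X-D/def2-SVP and 19.3 kcal/mol at ωB97M-V/def2-TZVP. Method by method, set against B3LYP-D3(BJ)/def2-SVP, ωB97X-D/def2-SVP//B3LYP-D3(BJ)/def2-SVP raises the barrier, counted from the separated molecules, by 2.0 kcal/mol, both in electronic energy in the gas phase. Likewise, set against B3LYP-D3(BJ)/def2-SVP, M06-2X/6-311+G(d,p)//B3LYP-D3(BJ)/def2-SVP raises the barrier, counted from the separated molecules, by 3.5 kcal/mol, both in electronic energy in the gas phase, and set against B3LYP-D3(BJ)/def2-SVP, M06-2X/def2-TZVP//B3LYP-D3(BJ)/def2-SVP raises the barrier, counted from the separated molecules, by 4.3 kcal/mol, both in electronic energy in the gas phase.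

Last comes a continuum around the molecules. Going from the gas phase to a conductor-like polarizable continuum model of toluene at B3LYP-D3(BJ)/def2-SVP, in electronic energy, lowers the barrier, counted from the separated molecules, by 2.8 kcal/mol, and going from the gas phase to the SMD (solvation model based on density) continuum model of toluene at B3LYP-D3(BJ)/def2-SVP, in electronic energy, lowers the barrier, counted from the separated molecules, by 1.7 kcal/mol. With the other solvent, going from the gas phase to a conductor-like polarizable continuum model of acetonitrile at B3LYP-D3(BJ)/def2-SVP, in electronic energy, lowers the barrier, counted from the separated molecules, by 5.6 kcal/mol, and going from the gas phase to the SMD (solvation model based on density) continuum model of acetonitrile at B3LYP-D3(BJ)/def2-SVP, in electronic energy, lowers the barrier, counted from the separated molecules, by 5.4 kcal/mol.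

That leaves where the step leads. The step ends in a -31.4 kcal/mol reaction energy in electronic energy between the minima at the two ends of the path at ωB97M-V/def2-TZVP//B3LYP-D3(BJ)/def2-SVP in the gas phase, and beside it stands a -29.2 kcal/mol reaction energy in electronic energy between the minima at the two ends of the path at B3LYP-D3(BJ)/def2-SVP in the gas phase. The calculation also has a -35.6 kcal/mol reaction energy in electronic energy between the separate, relaxed molecules of the two sides at ωB97M-V/def2-TZVP//B3LYP-D3(BJ)/def2-SVP in the gas phase. The blind forecast of -25.0 kcal/mol for the reaction energy in electronic energy between the separate, relaxed molecules of the two sides at ωB97M-V/def2-TZVP//B3LYP-D3(BJ)/def2-SVP in the gas phase lies 10.6 kcal/mol over the calculated value.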